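`[H]/[N:5]=[CH:6]/[CH:7]=[C:3](/C)O.O[CH3:2]`

Bonds to make are C3-C2 and N5-H2, and the bond to break is C2-H2, in this reaction: `[H]/[N:5]=[CH:6]/[CH:7]=[C:3](/C)O.O[CH3:2]>>C[C:3](O)(/[CH:7]=[CH:6]\[NH2:5])[CH2:2]O`.

The class of this step gathers steps that start from two molecules, drawn from a public data set and recomputed at one level, in each of which, as here, a carbon-carbon bond forms, a hydrogen-nitrogen bond forms, a carbon-hydrogen bond breaks, a carbon-carbon single bond becomes a double bond, a carbon-carbon double bond becomes a single bond and a carbon-nitrogen double bond becomes a single bond.

Of a structure only the changing bonds, and which of them have an atom in common, decide on membership; 9 non-hydrogen atoms is the largest member's size.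

The first reactant is an open chain, an imine at one end and an enol at the other. N5 carries one hydrogen and a double bond to C6, C6 is joined by a single bond to C7, and C7 has a double bond to C3. C6 and C7 bear one hydrogen each, and C3 bears a methyl group and a hydroxyl group. The second reactant is methanol: C2 bears a hydroxyl group and three hydrogens, one of them H2. C3-C2 joins the methanol carbon to the hydroxyl-bearing end of the chain, and N5-H2 puts H2 on the nitrogen at the other end. Three bonds of the chain change order: N5-C6 drops to a single bond, C3-C7 drops to a single bond, and C7-C6 rises to a double bond. At the saddle point the reacting atoms C3, C7, C6, N5, H2 and C2 form a ring of six atoms. In the product C3 bears a hydroxymethyl group, built on C2, and N5 bears two hydrogens.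

B3LYP-D3(BJ)/def2-SVP, gas phase, for energies, geometries and harmonic frequencies alike; in this class two molecules meet at the saddle point, and both barriers count from the separated molecules.

To the electronic barrier is added the change in zero-point energy, the energy that a molecule's vibrations keep even at absolute zero.

This step has an electronic barrier of 52.5 kcal/mol; with zero-point energy it stands at 51.7 kcal/mol: a correction of -0.8 kcal/mol.

Four in five of 48 counted steps of the class show a correction from -2.0 kcal/mol to -0.3 kcal/mol, median -1.2 kcal/mol; this step's correction lies inside that range.

With 1.2 kcal/mol taken off, the electronic barrier met the barrier with zero-point energy within 0.9 kcal/mol in at least four of five counted steps; the same serves for a further step of the class.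

Applied here the rule yields 51.3 kcal/mol, the calculation 51.7 kcal/mol; that leaves 0.4 kcal/mol, which is inside the margin.

How often such an estimate holds was counted on some computed cases of the class; for further cases it may hold less often.

For steps of this kind the more reliable ωB97M-V/def2-TZVP puts the electronic barrier about 7 kcal/mol higher than B3LYP-D3(BJ)/def2-SVP does, which would make it about 60 kcal/mol for this step.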